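How close do the two reacting carbons stand at the transition state of this step, and what does reaching that arrangement cost? The reaction as drawn is `N1(Cc2sc3ccc(C(F)(F)F)cc3n2)C(=O)c2ccc(cc2[C@@H]([CH2:6])C1=O)F.[CH2:7]=[CH:3]C(=O)OC>>C(c1nc2c(ccc(c2)C(F)(F)F)s1)N1C([C@H]([CH2:6][CH2:7][CH:3]C(OC)=O)c2c(C1=O)ccc(c2)F)=O`. In kind, the step is an addition of a carbon radical to an alkene that carries an acceptor group.

On the left, the substrate carries its radical on C6, a methylene carbon attached to the saturated carbon of a six-membered ring. That ring holds two carbonyl groups flanking a nitrogen atom, and it is fused to a fluorinated benzene ring. The nitrogen bears a methylene link to a benzothiazole with a trifluoromethyl group. In the methyl acrylate, the ester group sits on C3, and C7 is the unsubstituted methylene end of the alkene. Comparing the two sides of the reaction, C6-C7 forms and C7-C3 drops to a single bond. In the product, the radical centre stands on C3, beside the ester group.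

What distance separates C6 from C7 at the transition state, and how far has C7-C3 moved from its length in the alkene? The transition state has C6-C7 at 2.32 Å at the transition state and C7-C3 measuring 1.35 Å at the saddle. For comparison, the alkene bond appears as C7-C3 measuring 1.33 Å in the path's first minimum and as C7-C3 measuring 1.48 Å at the product end of the path. The new bond stands at C6-C7 measuring 1.54 Å at the product end of the path.

How high, then, is the energy of this arrangement, and where does the step finish? The measure is gas-phase electronic energy, from the two partners' complex. Behind energies and geometries stands OrbMol v2, which is a neural network potential. The calculation gives the step a barrier of 5.0 kcal/mol. Its balance is a reaction energy of -31.2 kcal/mol, from the first minimum to the last. The start is one located arrangement of the partners, in one conformer, which need not be the lowest. The potential was built to copy ωB97M-V/def2-TZVPD.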